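If one set of geometries gives this step's barrier by two calculations, how far apart do the two answers lie, and what should I allow for a next step of its kind?

Begin with the groups on the reacting atoms, in the reaction as drawn: `O=c1o[cH:2][cH:9][cH:7][cH:3]1.COC(=O)[C:8](Cl)=[CH2:1]>>COC(=O)[C@:8]1(Cl)[C@H:2]2OC(=O)[C@H:3]([CH:7]=[CH:9]2)[CH2:1]1`. The step drawn here, read from left to right, is a Diels-Alder reaction of a 2-pyrone with an alkene. In the pyrone `O=c1[cH:3][cH:7][cH:9][cH:2]o1`, C2 is bonded to the ring oxygen and C3 to the lactone carbonyl carbon, and each bears one hydrogen. C9 and C7 link these two atoms along the other side of the six-membered ring. In the alkene `[CH2:1]=[C:8](Cl)C(=O)OC`, C8 bears a chlorine and the methyl ester group, while C1 is a methylene end. Two bonds form, C3-C1 and C2-C8. C1-C8 drops to a single bond, as do C3-C7 and C9-C2, and C7-C9 rises to a double bond. New in the product is a six-membered carbon ring of C2, C8, C1, C3, C7 and C9, spanned from C2 to C3 by the lactone bridge. C8 now bears chlorine, the ester group, C1 and C2, and C1 is a methylene link to C3. C2 and C3 are now saturated bridgeheads, each with its hydrogen.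

Electronic energies in the gas phase, barriers from the separated molecules; both levels on geometries from B3LYP-D3(BJ)/def2-SVP. From B3LYP-D3(BJ)/def2-SVP to B3LYP-D3(BJ)/def2-TZVP this step's barrier goes from 13.2 kcal/mol to 18.1 kcal/mol: by +4.9 kcal/mol. Its class, 180 steps computed alike, has a median of +4.8 kcal/mol for that change, with eight of ten from +4.0 kcal/mol to +6.1 kcal/mol: this step lies inside that span. For a next step computed alike expect the barrier at B3LYP-D3(BJ)/def2-TZVP within 1.3 kcal/mol of its barrier at B3LYP-D3(BJ)/def2-SVP plus the class's median: it held in eight of ten or more of these steps. Left as it stands, this step's 13.2 kcal/mol at B3LYP-D3(BJ)/def2-SVP lies 4.9 kcal/mol from its barrier at B3LYP-D3(BJ)/def2-TZVP; with the median added the sum reads 18.0 kcal/mol and misses by 0.1 kcal/mol: within the allowance. This step does not belong to the 180 steps counted.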